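Start with what sits on the reacting atoms in this reaction: `CC(=O)[C:8]#[N+:5][N-:7]C.N#C/[CH:3]=[CH:6]\C#N>>CC(=O)[C:8]1=[N:5][N:7](C)[C@@H:6](C#N)[C@H:3]1C#N`. The step drawn here, read from left to right, is a 1,3-dipolar cycloaddition of a nitrile imine to an alkene. The nitrile imine `C[N-:7][N+:5]#[C:8]C(C)=O` is an open chain of three reacting atoms: C8, N5 and N7. C8 carries an acetyl group and no hydrogen, and the drawing joins it to N5 by a triple bond. N5 stands between its two neighbours in the chain, carries the formal positive charge and has no substituent of its own. N7 carries the formal negative charge and a methyl group. The acetyl group thus stands at one end of the chain and the methyl group at the other. The alkene `N#C/[CH:3]=[CH:6]\C#N` brings two reacting atoms, C3 and C6, joined by a double bond. Each of them carries one hydrogen and one cyano group, and the two cyano groups are drawn cis to each other. The two carbons bear the same pair of groups, so the labels alone tell them apart. The two ends of the chain bond to the two carbons of the alkene. Two bonds form: C8-C3, from the acetyl-bearing carbon to one alkene carbon, and N7-C6, from the methyl-bearing nitrogen to the other. C3-C6 drops to a single bond. C8-N5 drops from the triple bond of the drawing to a double bond. The product `CC(=O)[C:8]1=[N:5][N:7](C)[C@@H:6](C#N)[C@H:3]1C#N` has a new ring that runs from C8 through N5, N7, C6 and C3 and back to C8. In that ring C8 bears the acetyl group, N7 the methyl group, and C3 and C6 each a hydrogen and a cyano group, with both carbons now drawn as stereocentres, and the formal charges on N5 and N7 are gone. Counted from the complex of the two partners: electronic energies, gas phase, geometries from B3LYP-D3(BJ)/def2-SVP throughout. The two molecules first bind to a complex that lies 12.8 kcal/mol below them at B3LYP-D3(BJ)/def2-SVP; the saddle point lies above that complex and 5.1 kcal/mol below the separated molecules: hence the barriers here count from the complex. One caution: in a basis of this size each partner borrows the other's basis functions once the two are close, which lowers the complex and the transition state by a few kcal/mol against the separated molecules (basis-set superposition). At B3LYP-D3(BJ)/def2-SVP this step's barrier is 7.7 kcal/mol, at ωB97M-V/def2-TZVP 9.7 kcal/mol: a move by +2.0 kcal/mol. Among the 285 steps of its class computed alike the median move is +1.8 kcal/mol; between +0.5 kcal/mol and +3.1 kcal/mol lie eight of ten: this step lies inside that span. A next step of this class computed alike: its barrier at B3LYP-D3(BJ)/def2-SVP plus the class's median, give or take 1.3 kcal/mol, is what to expect at ωB97M-V/def2-TZVP: it held in eight of ten or more of these steps. On this step itself 7.7 kcal/mol with the median added gives 9.5 kcal/mol, 0.2 kcal/mol from the 9.7 kcal/mol at ωB97M-V/def2-TZVP: within that allowance; with nothing added the two barriers lie 2.0 kcal/mol apart; this step is one of the 285 steps counted.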